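Start with what sits on the reacting atoms in `CC[C:7](C)=[N+:3]=[N-:1].CO[C:5]#[CH:4]>>CC[C@:7]1(C)[N:3]=[N:1][CH:4]=[C:5]1OC`. On the left, `CC[C:7](C)=[N+:3]=[N-:1]` carries two groups on its carbon end, C7: a methyl group and an ethyl group, whose methylene carbon is the atom next to C7. C7 bears no hydrogen. Beyond C7 runs a chain of two nitrogens, with N3 in the middle under a formal plus charge and N1 at the end under a formal minus charge. Neither nitrogen bears any other group. The partner `[CH:4]#[C:5]OC` has a triple bond between C5 and C4, with a methoxy group on C5, attached through its oxygen, and a plain hydrogen on C4. One end of that triple bond is therefore substituted and the other end is open.

The step drawn here, read from left to right, is a 1,3-dipolar cycloaddition of a diazo compound to an alkyne.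

Now follow the atoms into `CC[C@:7]1(C)[N:3]=[N:1][CH:4]=[C:5]1OC`. Two bonds form in this step. C7-C5 is a new bond, and it joins the carbon with the methyl and ethyl groups to the carbon with the methoxy group. N1-C4 is the other new bond, and it joins the end nitrogen to the carbon with the hydrogen. The drawing pairs the ends in exactly this way, and the text keeps to that pairing. C7-N3 drops to a single bond. The triple bond C5-C4 drops to a double bond. As drawn, a double bond joins N3 and N1 on both sides of the arrow, and the formal charges on those two atoms are absent from the product. Going round the product ring, C7 is bonded to N3, N3 to N1, N1 to C4, C4 to C5, and C5 back to C7.

Each substituent stays where it was. C7 now has four different neighbours: the methyl group, the ethyl group, N3 and C5. It is drawn as a single mirror form. The methoxy group stays on C5, now a carbon of the ring double bond, and the hydrogen stays on C4. At the saddle point, the reacting atoms form a ring of five atoms.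

Counted from the complex of the two partners, the energies are electronic, at B3LYP-D3(BJ)/def2-SVP in the gas phase; how far a bond has come is measured by the share made of its change in Wiberg bond order from end to end of the path. This step's barrier is 11.9 kcal/mol and its reaction energy -61.8 kcal/mol. At the saddle point C7-C5 measures 2.23 Å (bond order 0.26) and N1-C4 measures 2.45 Å (bond order 0.21). At the saddle point the two forming bonds have come 23% of their way on the mean; its class, 233 steps computed alike, has a median of 27%, with eight of ten from 23% to 30%: this step lies at the lower edge of that span, within a point of its end. These steps split at their median reaction energy, -44.0 kcal/mol: the more downhill half has its saddle points at a median of 25%, the other half at 28%: in this class the bonds have come less far at the saddle points of the more downhill steps; this step is of the more downhill half. Its class beside two others computed alike, in the order of their median reaction energies; each gives that median and the median of how far the bonds have come at the saddle points: this step's own class, 233 steps: -44.0 kcal/mol, 27%; 342 steps of the kind a [2+2] cycloaddition of a ketene with a carbonyl compound to a beta-lactone: -30.7 kcal/mol, 34%; 90 steps of the kind a retro-Diels-Alder loss of an alkyne from a 7-oxanorbornadiene to a furan: +11.2 kcal/mol, 60%. A next step of this step's class has 4 points to allow for around the class's median: eight of ten or more of its steps keep within that; less far the more downhill that next step is.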